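As drawn, `[CH:6]#[N+:9][S-:7].COC(=O)[C:1]#[C:5]c1ccccc1>>COC(=O)[c:1]1[s:7][n:9][cH:6][c:5]1-c1ccccc1` places an ester group on the alkyne carbon C1 and a phenyl ring on the alkyne carbon C5. The other reactant, `[CH:6]#[N+:9][S-:7]`, is a chain of three atoms: C6 with its one hydrogen at one end, N9 with a positive formal charge in the middle, and S7 with a negative formal charge at the other end. The step drawn here, read from left to right, is a 1,3-dipolar cycloaddition of a nitrile sulfide to an alkyne. Two bonds form, C6-C5 and S7-C1. The product `COC(=O)c1sncc1-c1ccccc1` holds a five-membered ring, with the ester group and the phenyl ring on neighbouring ring carbons.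

The forecaster pictured the dipole as weakly bound and highly reactive. It expected the ester group to lower the acceptor orbital of the alkyne. The forecaster reasoned that a small gap between the frontier orbitals of the two partners would set the height of the barrier. For the overall energy, the forecaster reasoned that a high-energy dipole and a triple bond would be traded for an aromatic ring with two new sigma bonds. It thought that the weak sulfur-carbon bond would temper the gain, but it concluded that the unstable dipole would still leave the step exothermic.

Energies are given in electronic energy at ωB97M-V/def2-TZVP//B3LYP-D3(BJ)/def2-SVP in the gas phase, unless something else is named, and a barrier is counted from the separated molecules. The calculation places the saddle point at a 10.1 kcal/mol barrier in electronic energy above the separated molecules at ωB97M-V/def2-TZVP//B3LYP-D3(BJ)/def2-SVP in the gas phase. The blind forecast of 11.0 kcal/mol for the barrier in electronic energy above the separated molecules at ωB97M-V/def2-TZVP//B3LYP-D3(BJ)/def2-SVP in the gas phase was 0.9 kcal/mol too high, which counts as a hit.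

The bare electronic energy is one choice among several. With vibrations brought in, the saddle point stands at a 10.7 kcal/mol barrier in electronic energy with zero-point energy above the separated molecules at ωB97M-V/def2-TZVP//B3LYP-D3(BJ)/def2-SVP in the gas phase. The enthalpy counterpart is a 10.2 kcal/mol barrier in enthalpy above the separated molecules at ωB97M-V/def2-TZVP//B3LYP-D3(BJ)/def2-SVP in the gas phase. Harmonic free energy then brings a 21.6 kcal/mol barrier in free energy (harmonic, 1 atm) above the separated molecules at ωB97M-V/def2-TZVP//B3LYP-D3(BJ)/def2-SVP in the gas phase. The treatment of low modes after Grimme gives each vibration an entropy between that of a harmonic oscillator and that of a free rotor, closer to the rotor the softer the vibration, while zero-point energy and enthalpy stay harmonic. This treatment yields a 22.3 kcal/mol barrier in free energy (low modes after Grimme, 1 atm) above the separated molecules at ωB97M-V/def2-TZVP//B3LYP-D3(BJ)/def2-SVP in the gas phase. A change of standard state leads to a 19.7 kcal/mol barrier in free energy (harmonic, 1 M) above the separated molecules at ωB97M-V/def2-TZVP//B3LYP-D3(BJ)/def2-SVP in the gas phase. Its counterpart with the softened low modes is a 20.4 kcal/mol barrier in free energy (low modes after Grimme, 1 M) above the separated molecules at ωB97M-V/def2-TZVP//B3LYP-D3(BJ)/def2-SVP in the gas phase.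

The geometries can also be kept while the electronic method changes. The barrier in electronic energy above the separated molecules in the gas phase, always with the saddle point and the minima on both sides as optimised at B3LYP-D3(BJ)/def2-SVP, comes to 6.9 kcal/mol at B3LYP-D3(BJ)/def2-SVP, 10.5 kcal/mol at M06-2X/6-311+G(d,p), 10.2 kcal/mol at M06-2X/6-31G(d), 11.4 kcal/mol at M06-2X/def2-TZVP and 10.1 kcal/mol at ωB97M-V/def2-TZVP. Each of the other levels can be set against the one that supplied the geometries. Set against B3LYP-D3(BJ)/def2-SVP, M06-2X/6-31G(d)//B3LYP-D3(BJ)/def2-SVP raises the barrier, counted from the separated molecules, by 3.2 kcal/mol, both in electronic energy in the gas phase. In the same comparison, set against B3LYP-D3(BJ)/def2-SVP, M06-2X/6-311+G(d,p)//B3LYP-D3(BJ)/def2-SVP raises the barrier, counted from the separated molecules, by 3.5 kcal/mol, both in electronic energy in the gas phase. Likewise, set against B3LYP-D3(BJ)/def2-SVP, M06-2X/def2-TZVP//B3LYP-D3(BJ)/def2-SVP raises the barrier, counted from the separated molecules, by 4.5 kcal/mol, both in electronic energy in the gas phase.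

Continuum solvent comes last. Going from the gas phase to a conductor-like polarizable continuum model of toluene at B3LYP-D3(BJ)/def2-SVP, in electronic energy, raises the barrier, counted from the separated molecules, by 1.6 kcal/mol. Going from the gas phase to the SMD (solvation model based on density) continuum model of toluene at B3LYP-D3(BJ)/def2-SVP, in electronic energy, raises the barrier, counted from the separated molecules, by 2.5 kcal/mol. Going from the gas phase to a conductor-like polarizable continuum model of acetonitrile at B3LYP-D3(BJ)/def2-SVP, in electronic energy, raises the barrier, counted from the separated molecules, by 3.0 kcal/mol. Going from the gas phase to the SMD (solvation model based on density) continuum model of acetonitrile at B3LYP-D3(BJ)/def2-SVP, in electronic energy, raises the barrier, counted from the separated molecules, by 3.2 kcal/mol.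

The path ends with a -77.4 kcal/mol reaction energy in electronic energy between the minima at the two ends of the path at B3LYP-D3(BJ)/def2-SVP in the gas phase. The same minima show a -84.7 kcal/mol reaction energy in electronic energy between the minima at the two ends of the path at ωB97M-V/def2-TZVP//B3LYP-D3(BJ)/def2-SVP in the gas phase. The separated species give a -89.4 kcal/mol reaction energy in electronic energy between the separate, relaxed molecules of the two sides at ωB97M-V/def2-TZVP//B3LYP-D3(BJ)/def2-SVP in the gas phase. The blind forecast of -63.0 kcal/mol for the reaction energy in electronic energy between the separate, relaxed molecules of the two sides at ωB97M-V/def2-TZVP//B3LYP-D3(BJ)/def2-SVP in the gas phase was 26.4 kcal/mol too high.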